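Start with what sits on the reacting atoms, and keep the drawing in front of you: `C/[CH:6]=[CH:7]\[CH2:5][O:1]/[CH:2]=[CH:3]/c1ccc(C(F)(F)F)cc1>>C[C@@H:6]([CH:7]=[CH2:5])[C@@H:3](c1ccc(C(F)(F)F)cc1)[CH:2]=[O:1]`. You see a methyl group on C6 and a benzene ring on C3, and that ring carries a trifluoromethyl group. C5 is a methylene group bonded to O1. What has to change? C3-C6 forms and O1-C5 breaks. C2-O1 rises to a double bond and C5-C7 rises to a double bond. C3-C2 drops to a single bond and C7-C6 drops to a single bond.

As drawn, from left to right, this step is a Claisen-type [3,3]-sigmatropic rearrangement of an allyl vinyl or allyl aryl ether, sulfide or amine.

At the transition state the reacting atoms form a ring of six atoms, in a boat. What might you predict from this alone? The forecaster reasoned that a boat would force the ends of the two fragments over one another and would pay extra for that. It expected the electron-poor aryl ring to lower the barrier somewhat. And the energy of the whole step? The forecaster reasoned that trading a carbon-oxygen single bond and a carbon-carbon pi bond for a carbon-oxygen pi bond and a carbon-carbon sigma bond would release energy. It expected the lost conjugation of the aryl ring to erode some of that gain, and it expected the swap of an internal alkene for a terminal one to do the same.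

One convention for all that comes: energies are given in electronic energy at ωB97M-V/def2-TZVP//B3LYP-D3(BJ)/def2-SVP in the gas phase and a barrier is counted from the reactant at its lowest located minimum, unless something else is named. How high is the climb, then? The calculation gives a 36.1 kcal/mol barrier at ωB97M-V/def2-TZVP//B3LYP-D3(BJ)/def2-SVP in the gas phase, in electronic energy, above the reactant at its lowest located minimum. The blind forecast of 30.0 kcal/mol for the barrier in electronic energy above the reactant at its lowest located minimum at ωB97M-V/def2-TZVP//B3LYP-D3(BJ)/def2-SVP in the gas phase came out 6.1 kcal/mol too low.

That is the bare electronic energy, so let us walk through the other kinds. What does zero-point energy do? The computed figure is a 34.2 kcal/mol barrier at ωB97M-V/def2-TZVP//B3LYP-D3(BJ)/def2-SVP in the gas phase, in electronic energy with zero-point energy, above the reactant at its lowest located minimum. And enthalpy? There you read a 33.9 kcal/mol barrier at ωB97M-V/def2-TZVP//B3LYP-D3(BJ)/def2-SVP in the gas phase, in enthalpy, above the reactant at its lowest located minimum. Now take free energy, where the harmonic treatment yields a 34.9 kcal/mol barrier at ωB97M-V/def2-TZVP//B3LYP-D3(BJ)/def2-SVP in the gas phase, in free energy (harmonic, 1 atm), above the reactant at its lowest located minimum. Treating the low modes after Grimme, you arrive at a 34.6 kcal/mol barrier at ωB97M-V/def2-TZVP//B3LYP-D3(BJ)/def2-SVP in the gas phase, in free energy (low modes after Grimme, 1 atm), above the reactant at its lowest located minimum.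

The standard state of a dissolved species names the reference concentration at which its free energy is counted, just as a gas is counted at a reference pressure. Switch to that convention and the harmonic treatment yields a 34.9 kcal/mol barrier at ωB97M-V/def2-TZVP//B3LYP-D3(BJ)/def2-SVP in the gas phase, in free energy (harmonic, 1 M), above the reactant at its lowest located minimum. The low modes after Grimme then come with a 34.6 kcal/mol barrier at ωB97M-V/def2-TZVP//B3LYP-D3(BJ)/def2-SVP in the gas phase, in free energy (low modes after Grimme, 1 M), above the reactant at its lowest located minimum.

From where is all this counted? So far the zero has been the reactant at its lowest located minimum. The path has a minimum of its own at its reactant end, and from there you get a 36.1 kcal/mol barrier at ωB97M-V/def2-TZVP//B3LYP-D3(BJ)/def2-SVP in the gas phase, in electronic energy, above the minimum at the reactant end of the path.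

Where does the step lead?

The calculation finds a reaction energy of -12.8 kcal/mol at ωB97M-V/def2-TZVP//B3LYP-D3(BJ)/def2-SVP in the gas phase, in electronic energy, between the minima at the two ends of the path. The path also has a reaction energy of -8.6 kcal/mol at B3LYP-D3(BJ)/def2-SVP in the gas phase, in electronic energy, between the minima at the two ends of the path. The step shows a reaction energy of -14.3 kcal/mol at ωB97M-V/def2-TZVP//B3LYP-D3(BJ)/def2-SVP in the gas phase, in electronic energy, between the reactant and the product, each at its lowest located minimum. The blind forecast of -16.0 kcal/mol for the reaction energy in electronic energy between the reactant and the product, each at its lowest located minimum at ωB97M-V/def2-TZVP//B3LYP-D3(BJ)/def2-SVP in the gas phase came out 1.7 kcal/mol too low, which counts as a hit.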